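The ring of atoms in which the bonds change has five members at the saddle point, with the acetyl carbonyl group s-cis to the reacting double bond beside it, and the ring arises in this reaction: `CC(=O)[CH:9]=[N+:4]=[N-:7].C/[CH:3]=[CH:1]/[N+](=O)[O-]>>CC(=O)[C@@H:9]1[N:4]=[N:7][C@H:3](C)[C@H:1]1[N+](=O)[O-]`. As drawn, from left to right, this step is a 1,3-dipolar cycloaddition of a diazo compound to an alkene. The five reacting atoms are C9, N4 and N7 of one molecule and C3 and C1 of the other. The diazo compound `CC(=O)[CH:9]=[N+:4]=[N-:7]` ends in a chain of three heavy atoms: C9 is double-bonded to N4, and N4 is double-bonded to the terminal N7. As drawn, N4 bears a formal positive charge and N7 a formal negative charge. C9 carries one hydrogen and an acetyl group, joined through its carbonyl carbon. The alkene `C/[CH:3]=[CH:1]/[N+](=O)[O-]` has its double bond between C1 and C3. C3 carries one hydrogen and a methyl group. C1 carries one hydrogen and a nitro group, joined through its nitrogen. The methyl and nitro groups are drawn trans across the double bond. The acetyl and nitro groups are drawn with the same internal bonds on both sides of the arrow. Two bonds form: C9-C1 joins the carbon of the diazo compound to the nitro-bearing carbon, and N7-C3 joins the terminal nitrogen to the methyl-bearing carbon. C9-N4 drops to a single bond, and C1-C3 drops to a single bond. N4 and N7 are joined by a double bond as drawn on both sides of the arrow. The product `CC(=O)[C@@H:9]1[N:4]=[N:7][C@H:3](C)[C@H:1]1[N+](=O)[O-]` holds a new ring closed by these two bonds, with no formal charge on N4 or N7, and with a defined configuration drawn at C9, C3 and C1.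

Counted from the separated molecules; in this class two molecules meet at the saddle point; all at B3LYP-D3(BJ)/def2-SVP in the gas phase, the geometries and harmonic frequencies too. The energy that vibrations keep at absolute zero, the zero-point energy, differs between starting point and saddle point: that difference is added. In electronic energy 12.2 kcal/mol, with zero-point energy 14.0 kcal/mol: this reaction's correction comes to +1.8 kcal/mol. 641 reactions counted for the class: a median correction of +1.6 kcal/mol, four in five between +1.2 kcal/mol and +2.0 kcal/mol. A margin of 0.4 kcal/mol around the electronic barrier plus 1.6 kcal/mol took in at least four in five of these reactions: keep it for a further reaction. Here: 12.2 kcal/mol plus 1.6 kcal/mol makes 13.8 kcal/mol, against 14.0 kcal/mol computed: 0.2 kcal/mol apart, inside the margin.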